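Student: In `CC[N+:4](=[CH2:2])[O-:6].NC(=O)[CH:9]=[CH2:7]>>CC[N:4]1[CH2:2][CH2:7][C@@H:9](C(N)=O)[O:6]1`, which has come furthest at the transition state, the new bond between the two methylene carbons or the bond from the oxide oxygen to the alkene carbon that bears the amide group?

Tutor: Look at the drawing. One partner, `CC[N+:4](=[CH2:2])[O-:6]`, has an ethyl group, a methylene carbon and an oxide oxygen on a positively charged nitrogen. The other partner, `NC(=O)[CH:9]=[CH2:7]`, has a vinyl group on a primary amide. In the product, `CC[N:4]1[CH2:2][CH2:7][C@@H:9](C(N)=O)[O:6]1`, a saturated ring of five atoms has closed; C2-C7 forms and O6-C9 forms. A word on the starting place: at the reactant end of the path the two partners lie side by side in one complex.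

In the order reactant end of the path, transition state, product end, the bonds that change have these Wiberg orders (IAO basis, at B3LYP-D3(BJ)/def2-SVP): C2-C7 0.02, 0.47, 0.99; O6-C9 0.02, 0.29, 0.93; C2-N4 1.59, 1.33, 1.00; C7-C9 1.91, 1.48, 0.99; N4-O6 1.30, 1.26, 0.95.

C2-C7 joins the methylene carbon on nitrogen to the unsubstituted end of the vinyl group, and O6-C9 joins the oxide oxygen to the carbon next to the amide carbonyl; at the transition state C2-C7, which forms, has gone through 46% of its change in bond order, the most among the bonds that form or break, and O6-C9, which forms, through 29%, the least. The synchronicity at the transition state is 0.77: it is counted only over the bonds that form or break (C2-C7 and O6-C9), not over those that only change their order, and 1 would mean that all of them have gone through the same share of their change in bond order.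

The IAO charges on the labelled atoms, at B3LYP-D3(BJ)/def2-SVP, in e, again at the reactant end of the path, the transition state and the product end: C2 -0.26, -0.18, -0.14; N4 0.29, 0.19, -0.08; O6 -0.51, -0.42, -0.34; C7 -0.25, -0.28, -0.27; C9 -0.17, -0.16, 0.02.

N4 is the ring nitrogen that bears the ethyl group, drawn with a formal positive charge in the starting partner and with none in the product, and among the labelled atoms N4 has become more negative by 0.10 e on the way to the transition state, more than any other. Of the whole shift in charge on the labelled atoms the larger part lies after the transition state. N4 stands between the methylene carbon and the oxide oxygen, and the calculation counts its two changing bonds: added up over the changing bonds that end at one atom, the Wiberg orders at the reactant end of the path, at the transition state and at the product end come to: N4 (C2-N4 and N4-O6): 2.89, 2.59, 1.95, at the transition state neither lowest nor highest by as much as 0.10.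

For the closing of the ring through C2-C7 and O6-C9, the calculation gives a 6.8 kcal/mol barrier in electronic energy above the separated molecules at ωB97M-V/def2-TZVP//B3LYP-D3(BJ)/def2-SVP in the gas phase.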